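`F[C:4]([CH:6]=[CH2:3])=[CH2:7].COC(=O)[C:9](Cl)=[CH2:5]`

Start with the ring of atoms in which the bonds change. Trace it with your finger: C3, C6, C4, C7, C9, C5 and back to C3. At the saddle point these six reacting atoms form a ring, with the shape endo and the diene s-cis.

Who brings which atoms? The diene `F[C:4]([CH:6]=[CH2:3])=[CH2:7]` brings four of them, with the fluorine on C4. The alkene `COC(=O)[C:9](Cl)=[CH2:5]` brings C5 and C9, and C9 carries both the chlorine and the ester group.

Now read the changes off the drawn structures. C3-C5 forms and C7-C9 forms. C3-C6 drops to a single bond, C4-C7 drops to a single bond, and C5-C9 drops to a single bond. C6-C4 rises to a double bond. What comes out is `COC(=O)[C@@:9]1(Cl)[CH2:7][C:4](F)=[CH:6][CH2:3][CH2:5]1`, a cyclohexene.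

Where were the geometries found? The saddle point and the minima on both sides were optimised at B3LYP-D3(BJ)/def2-SVP; every other level named below is a single point on those structures.

That leaves you with three questions. How high is the barrier at the level of the geometries? What do the other levels make of the same saddle point? And by how much does each differ from the starting level?

Before any energy, fix the convention: what follows is electronic energy at B3LYP-D3(BJ)/def2-SVP in the gas phase wherever nothing else is named, with each barrier counted from the separated molecules.

For the first question, the optimised structures yield a barrier of 10.9 kcal/mol in electronic energy above the separated molecules at B3LYP-D3(BJ)/def2-SVP in the gas phase.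

Now turn to the other levels, one at a time. The calculation then has a barrier of 21.1 kcal/mol in electronic energy above the separated molecules at B3LYP/def2-SVP//B3LYP-D3(BJ)/def2-SVP in the gas phase.

What comes next on your list? You now find a barrier of 15.3 kcal/mol in electronic energy above the separated molecules at B3LYP-D3(BJ)/def2-TZVP//B3LYP-D3(BJ)/def2-SVP in the gas phase.

One level is still open. The result is a barrier of 9.0 kcal/mol in electronic energy above the separated molecules at PBE0-D3(BJ)/def2-SVP//B3LYP-D3(BJ)/def2-SVP in the gas phase.

What about the reaction energies? Take them in the same order of levels. To begin, the step has a reaction energy of -48.7 kcal/mol in electronic energy between the separate, relaxed molecules of the two sides at B3LYP-D3(BJ)/def2-SVP in the gas phase. Next comes a reaction energy of -39.7 kcal/mol in electronic energy between the separate, relaxed molecules of the two sides at B3LYP/def2-SVP//B3LYP-D3(BJ)/def2-SVP in the gas phase. After that you get a reaction energy of -40.6 kcal/mol in electronic energy between the separate, relaxed molecules of the two sides at B3LYP-D3(BJ)/def2-TZVP//B3LYP-D3(BJ)/def2-SVP in the gas phase. The series closes with a reaction energy of -58.5 kcal/mol in electronic energy between the separate, relaxed molecules of the two sides at PBE0-D3(BJ)/def2-SVP//B3LYP-D3(BJ)/def2-SVP in the gas phase.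

Only now the shifts, again in that order. What does the dispersion term do? Here, at B3LYP-D3(BJ)/def2-SVP, in electronic energy, the D3(BJ) dispersion term lowers the barrier, counted from the separated molecules, by 10.2 kcal/mol. And the next level? For this saddle point, set against B3LYP-D3(BJ)/def2-SVP, B3LYP-D3(BJ)/def2-TZVP//B3LYP-D3(BJ)/def2-SVP raises the barrier, counted from the separated molecules, by 4.4 kcal/mol, both in electronic energy in the gas phase. And the remaining one? For the same saddle point, set against B3LYP-D3(BJ)/def2-SVP, PBE0-D3(BJ)/def2-SVP//B3LYP-D3(BJ)/def2-SVP lowers the barrier, counted from the separated molecules, by 1.9 kcal/mol, both in electronic energy in the gas phase.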